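`C[C:3](C)=[C:8](O)[N:4]=[C:7]=O`

Both starting materials carry the same chain of four reacting atoms: C3, which bears two methyl groups, is double-bonded to C8, C8 is bonded to N4, and N4 is double-bonded to C7 of the isocyanate group. The hydroxy member is `C[C:3](C)=[C:8](O)[N:4]=[C:7]=O` and the hydrogen member is `C[C:3](C)=[CH:8][N:4]=[C:7]=O`. The one change sits on C8, a carbon in the middle of the chain and next to C3. To close the ring, C3-C7 forms, and the reacting atoms make a ring of four. Written out with labels, the hydroxy case is `C[C:3](C)=[C:8](O)[N:4]=[C:7]=O>>C[C:3]1(C)[C:7](=O)[N:4]=[C:8]1O`.

From the structures alone, the forecaster reasoned that C7 would act as the electrophilic end and C3 as the nucleophilic end. It reasoned that an oxygen lone pair on C8 would push electron density toward C3 and would steady the positive character expected to build up on C8. The forecaster thought that the same group would also steady the open reactant somewhat, which it judged would trim the effect and leave its direction unchanged. The forecaster expected the hydroxy member to close with the lower barrier, and it expected the gap to be a matter of a few units.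

Now the energies are needed, and energies are given in electronic energy at ωB97M-V/def2-TZVP//B3LYP-D3(BJ)/def2-SVP in the gas phase, unless something else is named, and a barrier is counted from the minimum at the reactant end of the path. On which member closes over which barrier: the blind forecast that the hydroxy member would have the lower barrier holds: the barrier in electronic energy above the minimum at the reactant end of the path at ωB97M-V/def2-TZVP//B3LYP-D3(BJ)/def2-SVP in the gas phase for the hydrogen member, 47.4 kcal/mol, is higher than that for the hydroxy member, 31.6 kcal/mol. For the difference, the calculation gives that the barrier in electronic energy above the minimum at the reactant end of the path at ωB97M-V/def2-TZVP//B3LYP-D3(BJ)/def2-SVP in the gas phase of the hydroxy member lies 15.8 kcal/mol below that of the hydrogen member.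

The next thing to ask about is the new bond at each saddle point. The calculation finds that C3-C7 at the transition state of the hydroxy member, 2.07 Å, is longer than that bond at the transition state of the hydrogen member, 2.01 Å. As for where the saddle point lies along the path, the transition state is central in both members. Then comes the question of where each ring closure ends up, and the calculation finds that the reaction energy in electronic energy between the minima at the two ends of the path at ωB97M-V/def2-TZVP//B3LYP-D3(BJ)/def2-SVP in the gas phase for the hydroxy member, 3.0 kcal/mol, is lower than that for the hydrogen member, 19.4 kcal/mol.

The geometries have barriers of their own as well. There the calculation gives a 35.8 kcal/mol barrier in electronic energy above the minimum at the reactant end of the path at B3LYP-D3(BJ)/def2-SVP in the gas phase for the hydroxy member. Beside it stands a 52.7 kcal/mol barrier in electronic energy above the minimum at the reactant end of the path at B3LYP-D3(BJ)/def2-SVP in the gas phase for the hydrogen member.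

On the size of the gap: the blind forecast of 3.0 kcal/mol for the gap by which the hydroxy member would lie below the other, both barriers taken in electronic energy above the minimum at the reactant end of the path at ωB97M-V/def2-TZVP//B3LYP-D3(BJ)/def2-SVP in the gas phase, came out 12.8 kcal/mol too small.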